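`C1CC1[N+:4](=[CH2:5])[O-:6].FC(F)(F)[C:9]#[N:2]`

The ring of five reacting atoms at the saddle point runs through C5, N4, O6, C9 and N2, in this reaction: `C1CC1[N+:4](=[CH2:5])[O-:6].FC(F)(F)[C:9]#[N:2]>>FC(F)(F)[C:9]1=[N:2][CH2:5][N:4](C2CC2)[O:6]1`.

The step drawn here, read from left to right, is a 1,3-dipolar cycloaddition of a nitrone to a nitrile.

Which atoms does the nitrone bring? Its share of the ring is the chain C5, N4, O6. C5 is a methylene end, bearing two hydrogens and a double bond to N4. N4 carries the formal positive charge, and beside its bonds to C5 and O6 it holds a cyclopropyl group, a ring of three carbons attached through one of them. O6 is bonded to N4 alone and carries the formal negative charge.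

What does the nitrile bring? Its two reacting atoms are C9 and N2, joined by a triple bond. N2 is the terminal atom and bears no substituent. C9 carries the trifluoromethyl group, whose three fluorines sit on a carbon outside the reacting atoms.

Which bonds link the two molecules? Two bonds form. C5-N2 forms between the methylene end of the nitrone and the nitrogen of the nitrile. O6-C9 forms between the oxygen of the nitrone and the carbon of the nitrile.

Which bonds within the molecules change as drawn? C5-N4 drops to a single bond. N2-C9 drops to a double bond. N4-O6 is drawn as a single bond on each side of the arrow.

What is new in the product? A ring closes through C5-N2 and O6-C9, and the cyclopropyl group on N4 and the trifluoromethyl group on C9 stand outside it. C5 now lies between two nitrogens, O6 lies between N4 and C9, and the formal charges on N4 and O6 are gone.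

In this class two molecules meet at the saddle point; level, geometries and harmonic frequencies: B3LYP-D3(BJ)/def2-SVP, gas phase; both barriers count from the separated molecules. Added here is the change in zero-point energy, the energy that a molecule's vibrations keep even at absolute zero. This reaction's barrier: 3.2 kcal/mol in electronic energy, 4.8 kcal/mol with zero-point energy; the correction is +1.6 kcal/mol. In the 49 reactions counted for this class the median correction is +1.5 kcal/mol, four in five from +1.1 kcal/mol to +1.7 kcal/mol. Adding 1.5 kcal/mol to the electronic barrier of each of these reactions gave the one with zero-point energy to within 0.4 kcal/mol in at least four cases in five: the margin to keep. Here: 3.2 kcal/mol plus 1.5 kcal/mol makes 4.7 kcal/mol, against 4.8 kcal/mol computed: 0.1 kcal/mol apart, inside the margin.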